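A: Begin with what the forecaster could see. It had the two drawn structures, `C=C=C(N)C(O)C=O` going to `C=C(C=O)/C(N)=C\O`, the bonds that change, and the question. It saw nothing of any calculated energy or geometry.

B: And what do the drawings alone say?

A: With labels, the step is `C=[C:4]=[C:2](N)[CH:1](O)[CH:5]=O>>C=[C:4]([CH:5]=O)/[C:2](N)=[CH:1]\O`. C5 is the carbon of the formyl group. In the reactant it hangs on C1, the carbon that bears the hydroxy group. In the product it sits on C4, the middle carbon of the cumulated unit. C2, which bears the amino group, lies between C1 and C4. C1-C5 breaks and C4-C5 forms. On paper C2-C1 rises to a double bond and C2-C4 drops to a single bond.

B: So the formyl group hops across C2. Which ring do the reacting atoms make on the way?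

A: C1, C2, C4 and C5, a ring of four atoms.

B: How did the forecaster get from there to a barrier?

A: The forecaster reasoned that a carbon group bridging two centres with one atom between them would have to pass through a tight arrangement. It expected such a shift to be intrinsically difficult. The forecaster thought that the carbonyl of the migrating carbon could take up density from the parting bond and hand it on to the new one. It also expected the amino group to make C4 a better partner, and the hydroxy group was thought to help C1 as the formyl group leaves. The forecaster judged that the product would be the more stable side. Even so, the forecaster concluded that the bridge geometry would keep the barrier high.

B: And the geometry of the bridge?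

A: The forecaster pictured a fairly symmetric bridge, and it expected the new bond to be slightly the longer of the two. On position, it reasoned that the driving force should pull toward the reactant, but that the bridge should be intermediate in character. Its guess was a central transition state.

B: Then the geometry. Where does the parting bond start, and where does it stand at the saddle point?

A: The optimised structures have C1-C5 at 1.53 Å at the reactant end of the path and C1-C5 at 1.84 Å at the transition state. For this bond, the forecast of 2.05 Å for C1-C5 is 0.21 Å longer than the calculated value.

B: And the new bond?

A: The saddle point shows C4-C5 at 1.88 Å, and the path ends with C4-C5 at 1.49 Å at the product end of the path. The blind forecast of 2.10 Å for C4-C5 at the transition state is 0.22 Å longer than the calculated value. Side by side, C4-C5 at the transition state, 1.88 Å, is longer than C1-C5, 1.84 Å.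

B: How far have the two bonds come, in bond order?

A: A word on definitions: bond orders are Wiberg bond orders in the IAO basis and charges are IAO charges, at B3LYP-D3(BJ)/def2-SVP. The computed saddle point carries a C4-C5 bond order of 0.54 at the transition state and a C1-C5 bond order of 0.54. Bond by bond, C4-C5 stands at 51% of its change in bond order, and C1-C5 stands at 43% of its change in bond order. As a mean, the two forming and breaking bonds have made 47% of their change in bond order on average. The calculation also finds a synchronicity of 0.91 at the transition state, and the path runs in one stage.

B: What does that mean for the position of the saddle point?

A: On that question, the blind forecast that the transition state would be central holds: the saddle point is central.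

B: What of the two flanking bonds in the ring?

A: They come with a C2-C1 bond order of 1.13 at the transition state and a C2-C4 bond order of 1.15.

B: Now the energies. On what footing?

A: The convention: what follows is electronic energy at ωB97M-V/def2-TZVP on geometries from B3LYP-D3(BJ)/def2-SVP in the gas phase wherever nothing else is named, with each barrier counted from the minimum at the reactant end of the path. The step comes with a reaction energy of -13.8 kcal/mol in electronic energy between the minima at the two ends of the path at ωB97M-V/def2-TZVP//B3LYP-D3(BJ)/def2-SVP in the gas phase.

B: How high is the climb, and does it depend on the functional?

A: One functional yields a barrier of 45.5 kcal/mol in electronic energy above the minimum at the reactant end of the path at B3LYP-D3(BJ)/def2-SVP in the gas phase. Another yields a barrier of 46.5 kcal/mol in electronic energy above the minimum at the reactant end of the path at M06-2X/def2-TZVP//B3LYP-D3(BJ)/def2-SVP in the gas phase. The reference value is a barrier of 46.8 kcal/mol in electronic energy above the minimum at the reactant end of the path at ωB97M-V/def2-TZVP//B3LYP-D3(BJ)/def2-SVP in the gas phase. Against it, the blind forecast of 45.0 kcal/mol for the barrier in electronic energy above the minimum at the reactant end of the path at ωB97M-V/def2-TZVP//B3LYP-D3(BJ)/def2-SVP in the gas phase lies 1.8 kcal/mol under the calculated value and counts as a hit.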